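`C[N+:7](C)([CH2-:8])[CH2:9][CH2:4]CC#N`

Look for three bonds in this drawing, H4-C8, H4-C4 and C9-N7, the ones to be made and broken: `C[N+:7](C)([CH2-:8])[CH2:9][CH2:4]CC#N>>C[N:7](C)[CH3:8].N#CC[CH:4]=[CH2:9]`. As drawn, from left to right, this step is an alpha',beta elimination of a free ammonium ylide over five centres, the ylide carbon taking the beta hydrogen, giving an alkene and a tertiary amine. What do you have on the left? You have one neutral molecule, `[CH2-:8][N+:7](C)(C)[CH2:9][CH2:4]CC#N`, with a positive charge on N7 and a negative charge on C8. N7 carries two methyl groups, the methylene C8 and a chain that starts at C9. In that chain C9 is a methylene joined to the methylene C4, and C4 bears H4 and a cyanomethyl group. And on the right? You have two uncharged molecules: trimethylamine, `C[N:7](C)[CH3:8]`, and allyl cyanide, `[CH2:9]=[CH:4]CC#N`. Which bond is new? H4-C8 forms, and C8 is then the third methyl group on N7. Which are gone? H4-C4 and C9-N7 both break. C4-C9 is drawn double in allyl cyanide, and C9 is its terminal methylene. All energies are electronic energies in the gas phase; the two levels differ in how the energy is computed, not in the structures: the geometries are those of B3LYP-D3(BJ)/def2-SVP; a reaction energy is the difference between the separate, relaxed molecules of the two sides. This step's reaction energy reads -38.3 kcal/mol at B3LYP-D3(BJ)/def2-SVP and -40.0 kcal/mol at B3LYP-D3(BJ)/def2-TZVP; that is a shift of -1.7 kcal/mol. Within the class, over 35 counted steps, the median shift is -2.2 kcal/mol and eight of ten fall between -3.3 kcal/mol and -1.0 kcal/mol; this step, one of those counted, lies inside that span. As to a further step of the class, take 2.2 kcal/mol off its reaction energy at B3LYP-D3(BJ)/def2-SVP to estimate the one at B3LYP-D3(BJ)/def2-TZVP, allowing 1.2 kcal/mol (how far that span reaches from its median); such a margin covers the move from one level to the other and says nothing of the error left at the second; in this class the margin exceeds half of the median shift (1.2 kcal/mol against 2.2 kcal/mol): eight of ten counted steps shift the same way, by anything from -3.3 kcal/mol to -1.0 kcal/mol, so the rule gives the direction rather than the size. On this step: -38.3 kcal/mol less 2.2 kcal/mol gives -40.5 kcal/mol, where B3LYP-D3(BJ)/def2-TZVP gives -40.0 kcal/mol; the two values lie 0.5 kcal/mol apart, inside the margin; without the median shift the two values lie 1.7 kcal/mol apart.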